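In `[CH2:4]=[N+:3]=[N-:8].Fc1ccc([C:7](c2ccccc2)=[S:2])cc1>>Fc1ccc([C@:7]2(c3ccccc3)[N:8]=[N:3][CH2:4][S:2]2)cc1`, two bonds have to be made: C4-S2 joins the methylene carbon of the diazo partner to the sulfur, and N8-C7 joins the terminal nitrogen to the thiocarbonyl carbon, which bears the phenyl ring and the fluorophenyl ring. Of the bonds already present, C4-N3 drops to a single bond and S2-C7 drops to a single bond. The step drawn here, read from left to right, is a 1,3-dipolar cycloaddition of a diazo compound to a thiocarbonyl group. The other way round in which these two partners could join is not computed here, so this calculation says nothing on which way round is preferred.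

The saddle point and the minima on both sides were optimised at B3LYP-D3(BJ)/def2-SVP in the gas phase, and at that saddle point the reacting atoms form a ring of five atoms. Every other level discussed here is a single point on those optimised geometries. How high does the saddle point lie above the separated molecules? How far does that number differ from one level to the next, and what does each level give for the reaction energy? Energies are given in electronic energy at B3LYP-D3(BJ)/def2-SVP in the gas phase, unless something else is named, and a barrier is counted from the separated molecules. For the geometry's own level, the addition has a barrier of 3.0 kcal/mol in electronic energy above the separated molecules at B3LYP-D3(BJ)/def2-SVP in the gas phase. Across the whole step, the calculation arrives at a reaction energy in electronic energy between the separate, relaxed molecules of the two sides at B3LYP-D3(BJ)/def2-SVP in the gas phase that comes to -22.5 kcal/mol.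

The remaining levels can be taken one functional and one basis set at a time. B3LYP-D3(BJ)/6-31G(d) retains the functional of the geometry's own level and exchanges the basis set. Its single points yield a barrier of 2.7 kcal/mol in electronic energy above the separated molecules at B3LYP-D3(BJ)/6-31G(d)//B3LYP-D3(BJ)/def2-SVP in the gas phase. For the two ends of the step, the computed value is a reaction energy in electronic energy between the separate, relaxed molecules of the two sides at B3LYP-D3(BJ)/6-31G(d)//B3LYP-D3(BJ)/def2-SVP in the gas phase that comes to -25.2 kcal/mol. Going from B3LYP-D3(BJ)/def2-SVP to B3LYP-D3(BJ)/6-31G(d)//B3LYP-D3(BJ)/def2-SVP, in electronic energy in the gas phase, moves the barrier, counted from the separated molecules, by 0.3 kcal/mol, which counts as about the same.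

M06-2X/6-31G(d) stays in that basis set and takes another functional. Here the saddle point carries a barrier of 4.2 kcal/mol in electronic energy above the separated molecules at M06-2X/6-31G(d)//B3LYP-D3(BJ)/def2-SVP in the gas phase. The two ends of the step are separated by a reaction energy in electronic energy between the separate, relaxed molecules of the two sides at M06-2X/6-31G(d)//B3LYP-D3(BJ)/def2-SVP in the gas phase that comes to -30.7 kcal/mol. Going from B3LYP-D3(BJ)/def2-SVP to M06-2X/6-31G(d)//B3LYP-D3(BJ)/def2-SVP, in electronic energy in the gas phase, raises the barrier, counted from the separated molecules, by 1.2 kcal/mol.

ωB97X-D/def2-TZVP brings a new functional and a new basis set at once. Its single points give a barrier of 8.5 kcal/mol in electronic energy above the separated molecules at ωB97X-D/def2-TZVP//B3LYP-D3(BJ)/def2-SVP in the gas phase. For the whole step, the calculation has a reaction energy in electronic energy between the separate, relaxed molecules of the two sides at ωB97X-D/def2-TZVP//B3LYP-D3(BJ)/def2-SVP in the gas phase that comes to -26.2 kcal/mol. Going from B3LYP-D3(BJ)/def2-SVP to ωB97X-D/def2-TZVP//B3LYP-D3(BJ)/def2-SVP, in electronic energy in the gas phase, raises the barrier, counted from the separated molecules, by 5.5 kcal/mol.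

That leaves PBE0-D3(BJ)/def2-SVP, which returns to the basis set of the geometry's own level with a further functional. Going from B3LYP-D3(BJ)/def2-SVP to PBE0-D3(BJ)/def2-SVP//B3LYP-D3(BJ)/def2-SVP, in electronic energy in the gas phase, lowers the barrier, counted from the separated molecules, by 1.6 kcal/mol. The whole step comes out with a reaction energy in electronic energy between the separate, relaxed molecules of the two sides at PBE0-D3(BJ)/def2-SVP//B3LYP-D3(BJ)/def2-SVP in the gas phase that comes to -30.1 kcal/mol. Counted from the separated molecules, the saddle point has a barrier of 1.4 kcal/mol in electronic energy above the separated molecules at PBE0-D3(BJ)/def2-SVP//B3LYP-D3(BJ)/def2-SVP in the gas phase. Where does it stand when the two partners have already met in a complex? The calculation finds a barrier of 8.1 kcal/mol in electronic energy above the complex of the two partners at PBE0-D3(BJ)/def2-SVP//B3LYP-D3(BJ)/def2-SVP in the gas phase. One caution: in a basis of this size each partner borrows the other's basis functions once the two are close, which lowers the complex and the transition state by a few kcal/mol against the separated molecules (basis-set superposition).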